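Take a good look at the two molecules on the board, the diene `[CH2:1]=[CH:5][CH:2]=[CH2:9]` and its partner `[CH2:7]=[C:6](Cl)C(=O)OC`. What sits on the reacting atoms? In the diene, nothing but hydrogen: C1 and C9 are the methylene ends, and C5 and C2 are the two inner carbons, each with a single hydrogen. Now the partner. Its double bond joins C6 to C7, and the two ends look nothing alike. C7 is a bare methylene end. C6 carries two groups at once, a chlorine and the ester group, and it has no hydrogen at all.

Which bonds change? Write out the labelled reaction: `[CH2:1]=[CH:5][CH:2]=[CH2:9].COC(=O)[C:6](Cl)=[CH2:7]>>COC(=O)[C@:6]1(Cl)[CH2:9][CH:2]=[CH:5][CH2:1][CH2:7]1`. Two bonds form, C1-C7 and C9-C6, and they close a ring of six atoms. In the same step, C5-C2 rises to a double bond, while C1-C5, C2-C9 and C7-C6 each drop to a single bond.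

So where is the fork, if both paths make the same bonds? It lies in the name: one path goes by endo, the other by exo, and both have the diene s-cis at the transition state. The product is drawn as `COC(=O)[C@:6]1(Cl)[CH2:9][CH:2]=[CH:5][CH2:1][CH2:7]1` on the endo path and `COC(=O)[C@@:6]1(Cl)[CH2:9][CH:2]=[CH:5][CH2:1][CH2:7]1` on the exo path. As drawn, these two differ in the configuration at C6, the ring carbon that bears both the chlorine and the ester group, but they are simply mirror images, and each path gives both. Later on we will ask how far each forming bond has come, and by bond order is meant the Wiberg bond order in the IAO basis, at B3LYP-D3(BJ)/def2-SVP.

What would you guess from the structures alone? The forecaster reasoned that the two paths would differ only in how the ester group and the chlorine were placed at C6. It argued that the ester group would be twisted somewhat by its neighbour on the same carbon, and that this would weaken the attraction offered by its carbonyl. It expected some small cost from the contact of the chlorine with the diene on one of the paths. It thought that C6 would still be some way from the diene at the transition state, and that this would shrink the difference further. The forecaster judged that the two barriers would come out about the same.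

For the energies, the level is ωB97M-V/def2-TZVP//B3LYP-D3(BJ)/def2-SVP in the gas phase and the energies are given in electronic energy, unless something else is named; a barrier is counted from the separated molecules. On the two barriers: the blind forecast that the two barriers would come out about the same holds: the barrier in electronic energy above the separated molecules at ωB97M-V/def2-TZVP//B3LYP-D3(BJ)/def2-SVP in the gas phase on the exo path, 17.9 kcal/mol, and that on the endo path, 17.2 kcal/mol, are about the same.

How wide is the gap, then? The barrier in electronic energy above the separated molecules at ωB97M-V/def2-TZVP//B3LYP-D3(BJ)/def2-SVP in the gas phase of the endo path and that of the exo path lie 0.7 kcal/mol apart, which counts as about the same. Can you put one name on the board here? The endo path and the exo path lie too close to name a winner.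

Now look at the other end of the reaction, the finished ring. What do the two products come to? The reaction energy in electronic energy between the separate, relaxed molecules of the two sides at ωB97M-V/def2-TZVP//B3LYP-D3(BJ)/def2-SVP in the gas phase on the exo path, -49.5 kcal/mol, and that on the endo path, -49.5 kcal/mol, are about the same.

Next, go back to the transition states. Where on the path do they lie? The transition state is early in both paths. And what are the two forming bonds doing at that point? Remember that C7 is the bare methylene end and C6 the carbon with two groups. Start with the exo path: at the exo transition state, C1-C7 is further along than C9-C6. Turn to the endo path: at the endo transition state, C9-C6 is less advanced than C1-C7. Now put the two paths side by side: the two paths are about the same in the mean share of their change in bond order that the two forming bonds have made, the share of its change in bond order that C1-C7 has made, the share of its change in bond order that C9-C6 has made and the synchronicity, all at the transition state.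

Finally, what do the two barriers look like at the level that produced the geometries? The barrier in electronic energy above the separated molecules at B3LYP-D3(BJ)/def2-SVP in the gas phase on the exo path, 11.1 kcal/mol, is higher than that on the endo path, 9.9 kcal/mol.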